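Two starting structures. First reaction: `C[C:10](O)([OH:5])[NH:14][CH2:7][CH3:6]`. Second reaction: `C=[C:4](C)[NH:1][CH:8](N)[NH2:13]`.

I take the first reactant apart. C10 is the centre of it. That carbon has four single bonds: one to a methyl group, one to an unlabelled hydroxyl group, one to O5 and one to N14. O5 is a second hydroxyl oxygen, and H5 is the hydrogen on it. N14 is an amine nitrogen with one hydrogen of its own. Its other neighbour is C7, the methylene carbon of an ethyl group, and C6 is the methyl carbon at the end of that group. The molecule is an open chain. No ring, no double bond, no charge. Two oxygens and one nitrogen all hang on one carbon. I keep that in mind.

Now the right side of the arrow. The products are `C[C:10](O)=[O:5]`, `[NH:14]=[CH2:7]` and `[CH4:6]`. One molecule goes in and three come out. I read the labels one by one. H5 starts on oxygen and ends on carbon. O5-H5 breaks. C6-H5 forms. C10-N14 breaks, and the nitrogen parts from the carbon that held the oxygens. C7-C6 breaks, and the ethyl group splits into its two carbons. C10-O5 rises to a double bond. C10 keeps its methyl group and its unlabelled hydroxyl group, and the fragment that ends there is acetic acid. C7-N14 rises to a double bond. That fragment is an imine: a methylene carbon joined to a nitrogen with one hydrogen. C6 carries its three old hydrogens and the former H5, and that is methane. I count: three bonds break, one forms, two others rise in order. Four carbons go in. Two end in the acid, one in the imine, one in methane. Both oxygens end in the acid. The nitrogen ends in the imine. The hydrogens balance too. What is new at the end: a carbon-oxygen double bond, a carbon-nitrogen double bond, and a bond from carbon to a hydrogen that began on oxygen. What is gone: the carbon-carbon bond of the ethyl group and the link between the nitrogen and the central carbon. At the transition state the reacting atoms form a ring of six atoms. Going round it I meet H5, O5, C10, N14, C7 and C6, and then H5 again.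

The second reactant next. C4 has a double bond to a methylene group, a single bond to a methyl group and a single bond to N1. N1 has one hydrogen and joins C4 to C8. C8 has one hydrogen, an unlabelled amino group and a second amino group, and the nitrogen of that second group is N13. Again an open chain, again no ring and no charge. Here there is no oxygen at all: three nitrogens, all of them on one carbon. The arrow ends in `[H]/[N:1]=[CH:8]/N` and `C=[C:4](C)[NH2:13]`. One molecule goes in and two come out. N13 starts on C8 and ends on C4. C8-N13 breaks. C4-N13 forms. N1-C4 breaks, and the chain comes apart at N1. C8-N1 rises to a double bond. C8 still holds its hydrogen and its unlabelled amino group, and N1 still holds its hydrogen. That fragment has one carbon and two nitrogens. C4 keeps its methylene group and its methyl group, and now bears an amino group. That fragment has three carbons and one nitrogen. Two bonds break, one forms, one rises in order. Every hydrogen ends on the atom that held it at the start. N13 has taken the place of N1 on C4. The carbon-carbon double bond is there at both ends of the arrow. At the transition state the reacting atoms form a ring of four atoms: C4, N1, C8 and N13, and back to C4.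

Now the two side by side. Each reactant is an open chain of seven heavy atoms. Each has a nitrogen on a carbon that also bears another heteroatom. Each has a methyl group on a carbon that takes part in the change. Each reaction breaks at least one carbon-nitrogen bond and ends with a carbon-nitrogen double bond that was not drawn at the start. Each forms exactly one new bond. There the likeness stops. In the first reaction the new bond ends at a hydrogen. In the second it joins carbon and nitrogen. The first reaction carries oxygen, the second none. The first breaks a carbon-carbon bond and ends with a carbon-oxygen double bond. In the second every bond that changes runs between carbon and nitrogen. The first gives three products, the second two. The rings at the two transition states differ in size. Much else sets the two apart as well. I look at which atoms stand at the changing bonds: one or more of the bonds that form or break in the first reaction end at a hydrogen atom, in the second reaction none does; both start from one molecule and end as more than one; the two are paired because their electronic barriers lie within 5.0 kcal/mol, their heavy atoms within three, they share no molecule and are not of one class.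

Each path runs from one reactant through one saddle point to its products. Each barrier is counted from the minimum at the reactant end of the path; all stand at ωB97M-V/def2-TZVP on geometries from B3LYP-D3(BJ)/def2-SVP in the gas phase. Zero-point and thermal terms come from a frequency calculation at B3LYP-D3(BJ)/def2-SVP, at 298.15 K. From electronic energy to free energy, the first reaction's barrier in kcal/mol reads 66.3 (electronic energy), 61.0 (zero-point energy added), 61.0 (enthalpy), 61.2 (free energy, harmonic, 1 atm), 61.1 (free energy, low modes after Grimme, 1 M). The barrier of the second reaction, kind by kind, in kcal/mol: 67.1 (electronic energy), 64.5 (with zero-point energy), 64.3 (enthalpy), 65.2 (free energy, harmonic, 1 atm), 65.0 (free energy, low modes after Grimme, 1 M).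

I go back to the left sides of the two arrows: a single molecule stands on each. A move of the standard state from 1 atm to 1 M changes neither free-energy barrier: one species goes in and one saddle point comes out in each reaction. What is left of the last step once the standard state is set aside, -0.1 in the first reaction and -0.2 kcal/mol in the second, is the low modes' treatment after Grimme.

The two barriers, within 1.0 kcal/mol of each other in electronic energy, lie 3.9 kcal/mol apart in free energy (low modes after Grimme, 1 M), the second reaction's the higher. Step by step, the first reaction's barrier less the second's changes by -2.7 with zero-point energy, by +0.2 on the way to enthalpy, by -0.7 on the way to free energy and by +0.1 kcal/mol in the last step: together -3.1 kcal/mol, from -0.8 kcal/mol in electronic energy to -3.9 kcal/mol in free energy (low modes after Grimme, 1 M); a plus raises the first reaction's barrier against the second's. No other step moves the gap as far as zero-point energy does; that step leads in 81 of every 100 pairs of this kind (a hydrogen at the changing bonds in one reaction alone; both from one molecule to more than one) drawn as this one is, computed alike, in which one step leads at all. Zero-point energy shifts the first reaction's barrier by -5.3 and the second reaction's by -2.6 kcal/mol; 2.7 kcal/mol lies between the two steps, and the lower one is the first reaction's.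

O5-H5 is a hydroxyl bond on C10, the carbon that also bears the methyl group and N14. The first reaction has eleven modes above 2,500 cm-1 in the reactant and ten at the saddle point; the second has eleven and eleven; in both the first count equals the number of bonds to hydrogen atoms; O5-H5, the one bond to hydrogen that breaks in the first reaction, stands beside one such mode that is missing at its saddle point; the second reaction has no bond to hydrogen that breaks and keeps every such mode.

Bonds to hydrogen start from carbon, nitrogen and oxygen in the first reactant, and from carbon and nitrogen in the second. The modes above 2,500 cm-1 move the first reaction's barrier by -5.1 and the second's by -0.2 kcal/mol: the first reaction's part is the lower by 4.9 kcal/mol; all other modes together move the first's by -0.2 and the second's by -2.4 kcal/mol.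

My pair has one reaction that hands a hydrogen from oxygen to carbon and one that moves an amino group from carbon to carbon, and the zero-point step is the lower where a hydrogen is among the atoms whose bonds form or break, as in 82 of 100 pairs of this kind; here every pair of the kind is counted, whichever step leads, and only the two zero-point steps are compared.

The modes above 2,500 cm-1 are the stretches of the bonds to hydrogen; in the first reaction the hydrogen whose bond breaks has no such stretch at the saddle point, and that stretch's zero-point energy comes off the barrier; the modes above 2,500 cm-1 put 4.9 kcal/mol between the two zero-point steps, and all other modes together take back 2.2 kcal/mol of it.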